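Three bonds to settle in `O=[N+]([O-])c1cccc([C:2]#[CH:3])c1.C[S:9][OH:4]>>C[S@@:9]([C:2](c1cccc([N+](=O)[O-])c1)=[CH2:3])=[O:4]`: C3-H4 forms, C2-S9 forms, O4-H4 breaks. I take the left side. The alkyne carbon C3 carries a hydrogen at the end of the chain. C2 carries the benzene ring, and the nitro group stands on that ring two carbons along from C2's point of attachment. In the partner, S9 holds a methyl group and O4, and O4 holds H4. Now the right side. H4 has left O4 and sits on C3, which makes C3 a methylene end. S9 is bonded to C2, and O4 stays on S9. The sulfur-oxygen link is drawn single on the left and double on the right. C3-C2 is drawn triple on the left and double on the right. As drawn, from left to right, this step is a syn addition of a sulfenic acid to an alkyne over five centres, giving the vinyl sulfoxide.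

I commit to that step and ask what stands between the two sides. How high is its saddle point? And when I say the barrier, which number do I mean? One convention comes before any number: read every energy as electronic energy at ωB97M-V/def2-TZVP on geometries from B3LYP-D3(BJ)/def2-SVP in the gas phase unless the sentence names something else, and every barrier as measured from the separated molecules. The calculation gives a barrier of 12.3 kcal/mol above the separated molecules, in electronic energy at ωB97M-V/def2-TZVP//B3LYP-D3(BJ)/def2-SVP in the gas phase.

I walk through the kinds of energy now. Zero-point energy comes next, with a barrier of 10.6 kcal/mol above the separated molecules, in electronic energy with zero-point energy at ωB97M-V/def2-TZVP//B3LYP-D3(BJ)/def2-SVP in the gas phase. For the enthalpy I write down a barrier of 10.1 kcal/mol above the separated molecules, in enthalpy at ωB97M-V/def2-TZVP//B3LYP-D3(BJ)/def2-SVP in the gas phase. Free energy is the next kind, and here the computed value is a barrier of 22.4 kcal/mol above the separated molecules, in free energy (harmonic, 1 atm) at ωB97M-V/def2-TZVP//B3LYP-D3(BJ)/def2-SVP in the gas phase. Changing the treatment of the low modes, I have a barrier of 23.6 kcal/mol above the separated molecules, in free energy (low modes after Grimme, 1 atm) at ωB97M-V/def2-TZVP//B3LYP-D3(BJ)/def2-SVP in the gas phase.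

The standard state remains. A standard state fixes the concentration or pressure at which each species is counted, and the free energy of every species refers to it. With harmonic modes, the new reference gives a barrier of 20.5 kcal/mol above the separated molecules, in free energy (harmonic, 1 M) at ωB97M-V/def2-TZVP//B3LYP-D3(BJ)/def2-SVP in the gas phase. With the Grimme low modes, I note a barrier of 21.7 kcal/mol above the separated molecules, in free energy (low modes after Grimme, 1 M) at ωB97M-V/def2-TZVP//B3LYP-D3(BJ)/def2-SVP in the gas phase.

Next I hold the structures still and change the method. Keeping the structures of the saddle point and of the minima on both sides as B3LYP-D3(BJ)/def2-SVP gave them, the barrier in electronic energy above the separated molecules in the gas phase is 6.2 kcal/mol at B3LYP-D3(BJ)/def2-SVP, 13.8 kcal/mol at B3LYP/6-31G(d), 3.7 kcal/mol at PBE0-D3(BJ)/def2-SVP, 15.0 kcal/mol at ωB97X-D/6-311+G(d,p) and 12.3 kcal/mol at ωB97M-V/def2-TZVP. Now I take each method against the one that made the geometry. With B3LYP-D3(BJ)/def2-SVP as the reference, B3LYP/6-31G(d)//B3LYP-D3(BJ)/def2-SVP gives a barrier, counted from the separated molecules, that is 7.6 kcal/mol higher, in electronic energy in the gas phase. With B3LYP-D3(BJ)/def2-SVP as the reference, PBE0-D3(BJ)/def2-SVP//B3LYP-D3(BJ)/def2-SVP gives a barrier, counted from the separated molecules, that is 2.5 kcal/mol lower, in electronic energy in the gas phase. With B3LYP-D3(BJ)/def2-SVP as the reference, ωB97X-D/6-311+G(d,p)//B3LYP-D3(BJ)/def2-SVP gives a barrier, counted from the separated molecules, that is 8.8 kcal/mol higher, in electronic energy in the gas phase.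

For acetonitrile, going from the gas phase to a conductor-like polarizable continuum model of acetonitrile at B3LYP-D3(BJ)/def2-SVP, in electronic energy, raises the barrier, counted from the separated molecules, by 2.9 kcal/mol, and going from the gas phase to the SMD (solvation model based on density) continuum model of acetonitrile at B3LYP-D3(BJ)/def2-SVP, in electronic energy, raises the barrier, counted from the separated molecules, by 3.0 kcal/mol. For toluene, going from the gas phase to a conductor-like polarizable continuum model of toluene at B3LYP-D3(BJ)/def2-SVP, in electronic energy, raises the barrier, counted from the separated molecules, by 1.7 kcal/mol, and going from the gas phase to the SMD (solvation model based on density) continuum model of toluene at B3LYP-D3(BJ)/def2-SVP, in electronic energy, raises the barrier, counted from the separated molecules, by 1.8 kcal/mol.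

Where does the step lead? The path has a reaction energy between the minima at the two ends of the path, in electronic energy at B3LYP-D3(BJ)/def2-SVP in the gas phase that comes to -17.9 kcal/mol. It also has a reaction energy between the minima at the two ends of the path, in electronic energy at ωB97M-V/def2-TZVP//B3LYP-D3(BJ)/def2-SVP in the gas phase that comes to -25.0 kcal/mol.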